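How high is the barrier of this step, when I keep seeing several different numbers for one saddle point?

Let us begin with what is drawn, and come to the numbers patiently: `CC(=O)/[CH:9]=[N+:5](/C)[O-:8].CC(=O)N(C)[CH:6]=[CH2:3]>>CC(=O)N(C)[C@@H:6]1[O:8][N:5](C)[C@H:9](C(C)=O)[CH2:3]1`. In the left-hand partner, C9 bears an acetyl group and is joined by a double bond to N5. N5 carries a methyl group and O8, with a formal positive charge on N5 and a formal negative charge on O8. In the right-hand partner, C6 bears a nitrogen atom that carries a methyl group and an acetyl group, and C3 is a bare methylene end. Two bonds form, C9-C3 and O8-C6. C9-N5 drops to a single bond, and C3-C6 drops to a single bond. The product holds a ring of five atoms: C6, O8, N5, C9 and C3.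

The step drawn here, read from left to right, is a 1,3-dipolar cycloaddition of a nitrone to an alkene. The saddle point treated here is the exo one, with the carbonyl of the acetyl group on C9 turned s-trans to the C9-N5 double bond, and the reacting atoms form a ring of five atoms.

So there are two questions for you to keep in mind. Which kind of energy are we quoting, and from which starting point are we counting?

To fix a convention, energies are given in electronic energy at ωB97M-V/def2-TZVP//B3LYP-D3(BJ)/def2-SVP in the gas phase and a barrier is counted from the separated molecules, unless something else is named. Our reference figure for the saddle point is a barrier that comes to 10.9 kcal/mol above the separated molecules, in electronic energy at ωB97M-V/def2-TZVP//B3LYP-D3(BJ)/def2-SVP in the gas phase.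

Now take the kinds of energy one at a time. Zero-point energy brings a barrier that comes to 12.0 kcal/mol above the separated molecules, in electronic energy with zero-point energy at ωB97M-V/def2-TZVP//B3LYP-D3(BJ)/def2-SVP in the gas phase. Enthalpy comes next, with a barrier that comes to 11.5 kcal/mol above the separated molecules, in enthalpy at ωB97M-V/def2-TZVP//B3LYP-D3(BJ)/def2-SVP in the gas phase. For free energy, the calculation has a barrier that comes to 25.6 kcal/mol above the separated molecules, in free energy (harmonic, 1 atm) at ωB97M-V/def2-TZVP//B3LYP-D3(BJ)/def2-SVP in the gas phase.

The low modes can also be handled differently. The treatment after Grimme places each vibration's entropy between that of a harmonic oscillator and that of a free rotor, nearer the rotor the softer the vibration, while zero-point energy and enthalpy stay harmonic. With that treatment we reach a barrier that comes to 26.3 kcal/mol above the separated molecules, in free energy (low modes after Grimme, 1 atm) at ωB97M-V/def2-TZVP//B3LYP-D3(BJ)/def2-SVP in the gas phase.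

The standard state is the remaining switch. It gives a barrier that comes to 23.7 kcal/mol above the separated molecules, in free energy (harmonic, 1 M) at ωB97M-V/def2-TZVP//B3LYP-D3(BJ)/def2-SVP in the gas phase, and for the low-mode treatment a barrier that comes to 24.4 kcal/mol above the separated molecules, in free energy (low modes after Grimme, 1 M) at ωB97M-V/def2-TZVP//B3LYP-D3(BJ)/def2-SVP in the gas phase.

Every count so far has begun at the separated molecules. But the two partners also form a complex, and that offers a second zero. Counted from there, the saddle point stands at a barrier that comes to 19.1 kcal/mol above the complex of the two partners, in electronic energy at ωB97M-V/def2-TZVP//B3LYP-D3(BJ)/def2-SVP in the gas phase. For free energy, the same zero yields a barrier that comes to 21.7 kcal/mol above the complex of the two partners, in free energy (harmonic, 1 atm) at ωB97M-V/def2-TZVP//B3LYP-D3(BJ)/def2-SVP in the gas phase.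

How far apart do the two zeros lie, then, at the level of the geometries? Counted from the complex of the two partners the barrier in electronic energy at B3LYP-D3(BJ)/def2-SVP in the gas phase is 11.1 kcal/mol higher than counted from the separated molecules. One caution: in a basis of this size each partner borrows the other's basis functions once the two are close, which lowers the complex and the transition state by a few kcal/mol against the separated molecules (basis-set superposition).

And where does the step lead? The step has a -24.5 kcal/mol reaction energy between the minima at the two ends of the path, in electronic energy at ωB97M-V/def2-TZVP//B3LYP-D3(BJ)/def2-SVP in the gas phase. The same path has a -15.0 kcal/mol reaction energy between the minima at the two ends of the path, in electronic energy at B3LYP-D3(BJ)/def2-SVP in the gas phase.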